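Start from the reacting atoms as drawn: `C/[CH:6]=[CH:2]/[CH:4]=[CH2:8].N#Cc1cccc([CH:3]=[O:5])c1>>C[C@@H:6]1[CH:2]=[CH:4][CH2:8][C@@H:3](c2cccc(C#N)c2)[O:5]1`. On the diene, C6 carries a methyl group, C2 and C4 each carry one hydrogen, and C8 is a methylene end. On the other partner, C3 is the aldehyde carbon. It bears one hydrogen and an aromatic ring, and that ring has a cyano group in the meta position to C3. O5 is the carbonyl oxygen and carries no other group.

As drawn, from left to right, this step is a hetero-Diels-Alder reaction of a diene with a heterodienophile.

What has to change in the drawing? C8-C3 forms and C6-O5 forms, two new bonds that close a six-membered ring with O5 as its one oxygen. C3-O5 drops to a single bond, C2-C6 drops to a single bond, C8-C4 drops to a single bond, and C4-C2 rises to a double bond.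

Where does the structure of the saddle point come from? The saddle point and the minima on both sides were optimised at B3LYP-D3(BJ)/def2-SVP in the gas phase, and every other level here is a single point on those geometries. At the saddle point the reacting atoms form a ring of six atoms, and the shape is exo. That leaves three questions. How high is the barrier at each level, what is the reaction energy at each level, and how far does each level stand from the geometry's own?

The barrier comes next. For all that comes, unless the sentence names something else, read every energy as electronic energy at B3LYP-D3(BJ)/def2-SVP in the gas phase and every barrier as measured from the separated molecules. The optimisation itself yields a 17.8 kcal/mol barrier above the separated molecules, in electronic energy at B3LYP-D3(BJ)/def2-SVP in the gas phase. The next single point comes to a 21.1 kcal/mol barrier above the separated molecules, in electronic energy at B3LYP-D3(BJ)/def2-TZVP//B3LYP-D3(BJ)/def2-SVP in the gas phase. A third level gives a 19.6 kcal/mol barrier above the separated molecules, in electronic energy at M06-2X/6-31G(d)//B3LYP-D3(BJ)/def2-SVP in the gas phase. The fourth level comes out at a 21.3 kcal/mol barrier above the separated molecules, in electronic energy at M06-2X/6-311+G(d,p)//B3LYP-D3(BJ)/def2-SVP in the gas phase.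

And the two ends of the step? The optimised minima give a reaction energy that comes to -23.5 kcal/mol between the separate, relaxed molecules of the two sides, in electronic energy at B3LYP-D3(BJ)/def2-SVP in the gas phase. The next level has a reaction energy that comes to -17.0 kcal/mol between the separate, relaxed molecules of the two sides, in electronic energy at B3LYP-D3(BJ)/def2-TZVP//B3LYP-D3(BJ)/def2-SVP in the gas phase. The third level gives a reaction energy that comes to -30.6 kcal/mol between the separate, relaxed molecules of the two sides, in electronic energy at M06-2X/6-31G(d)//B3LYP-D3(BJ)/def2-SVP in the gas phase. The fourth has a reaction energy that comes to -26.8 kcal/mol between the separate, relaxed molecules of the two sides, in electronic energy at M06-2X/6-311+G(d,p)//B3LYP-D3(BJ)/def2-SVP in the gas phase.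

How far, then, does each barrier stand from the one at the geometry's own level? Taking the levels in the same order, going from B3LYP-D3(BJ)/def2-SVP to B3LYP-D3(BJ)/def2-TZVP//B3LYP-D3(BJ)/def2-SVP, in electronic energy in the gas phase, raises the barrier, counted from the separated molecules, by 3.3 kcal/mol. For the third level, going from B3LYP-D3(BJ)/def2-SVP to M06-2X/6-31G(d)//B3LYP-D3(BJ)/def2-SVP, in electronic energy in the gas phase, raises the barrier, counted from the separated molecules, by 1.8 kcal/mol. For the fourth, going from B3LYP-D3(BJ)/def2-SVP to M06-2X/6-311+G(d,p)//B3LYP-D3(BJ)/def2-SVP, in electronic energy in the gas phase, raises the barrier, counted from the separated molecules, by 3.5 kcal/mol.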